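Start with what the drawing gives you: `C[C@@:7]1([CH:1]=O)[CH:4]=[CH:8][CH:9]=[C:6]1c1ccccc1`. The molecule is built on a five-membered carbon ring. The saturated ring carbon is C7. That carbon holds a methyl group and a formyl group, and the formyl carbon is C1. On one side of C7 stands C6, which bears a phenyl group and is double-bonded to C9. On the other side stands C4, which bears a hydrogen and is double-bonded to C8. C8 and C9 are joined by a single bond, and each bears a hydrogen.

That layout gives a fork at the bench chemist's first glance. The formyl group can leave C7 and move to either ring neighbour, and C1-C7 breaks on both paths. What differs is the carbon that receives it.

The shift onto the substituted carbon is drawn as `C[C@@:7]1([CH:1]=O)[CH:4]=[CH:8][CH:9]=[C:6]1c1ccccc1>>C[C:7]1=[CH:4][CH:8]=[CH:9][C@:6]1(c1ccccc1)[CH:1]=O`. Here C1-C6 forms, and C6 ends up holding both the phenyl group and the formyl group. C7-C4 and C9-C8 each rise to a double bond, while C6-C9 and C8-C4 each drop to a single bond.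

The shift away from the group is drawn as `C[C@@:7]1([CH:1]=O)[CH:4]=[CH:8][CH:9]=[C:6]1c1ccccc1>>C[C:7]1=[C:6](c2ccccc2)[CH:9]=[CH:8][C@H:4]1[CH:1]=O`. Here C1-C4 forms, and C4 ends up with a hydrogen and the formyl group. The phenyl group stays on C6. C7-C6 and C8-C9 each rise to a double bond, while C4-C8 and C9-C6 each drop to a single bond.

The forecaster reasoned from the structures alone that the difference would lie in the receiving carbon and in what the phenyl group does. It expected that the shift away from the group would bring the formyl carbon onto a carbon bearing just a hydrogen. It reasoned that the phenyl group would stay in conjugation with the remaining diene on that path. It expected that the shift onto the substituted carbon would force the formyl carbon toward a carbon already holding a phenyl group. The phenyl ring would have to twist out of line with the diene as C6 became saturated. It reasoned that the phenyl group would lose its conjugation in the product, and that the transition state would already feel part of that loss. The forecaster judged that both effects should raise this barrier. The forecaster expected that the shift away from the group would have the lower barrier, and it guessed a figure for the gap.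

Unless the sentence names something else, read every energy as electronic energy at ωB97M-V/def2-TZVP on geometries from B3LYP-D3(BJ)/def2-SVP in the gas phase and every barrier as measured from the reactant at its lowest located minimum. The blind forecast that the shift away from the group path would have the lower barrier holds: the barrier in electronic energy above the reactant at its lowest located minimum at ωB97M-V/def2-TZVP//B3LYP-D3(BJ)/def2-SVP in the gas phase on the shift onto the substituted carbon path, 17.2 kcal/mol, is higher than that on the shift away from the group path, 15.3 kcal/mol. On the size of the gap, the blind forecast of 3.0 kcal/mol for the gap by which the shift away from the group path would lie below the other, both barriers taken in electronic energy above the reactant at its lowest located minimum at ωB97M-V/def2-TZVP//B3LYP-D3(BJ)/def2-SVP in the gas phase, came out 1.1 kcal/mol too large, which counts as a hit.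

The shift away from the group path is favoured over the shift onto the substituted carbon path, of the paths computed. In the calculation, the barrier in electronic energy above the reactant at its lowest located minimum at ωB97M-V/def2-TZVP//B3LYP-D3(BJ)/def2-SVP in the gas phase of the shift onto the substituted carbon path lies 1.9 kcal/mol above that of the shift away from the group path. A second pair of barriers stands beside these: the barrier in electronic energy above the reactant at its lowest located minimum at B3LYP-D3(BJ)/def2-SVP in the gas phase on the shift onto the substituted carbon path, 17.1 kcal/mol, is higher than that on the shift away from the group path, 15.2 kcal/mol. The two products can be set side by side as well: the reaction energy in electronic energy between the reactant and the product, each at its lowest located minimum at ωB97M-V/def2-TZVP//B3LYP-D3(BJ)/def2-SVP in the gas phase on the shift away from the group path, 0.2 kcal/mol, is lower than that on the shift onto the substituted carbon path, 3.9 kcal/mol.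

What do the two transition states look like? The bonds to watch are C1-C7 on both paths, C1-C6 on one and C1-C4 on the other. Take the C6 side: C1-C6 at the transition state of the shift onto the substituted carbon path, 1.90 Å, and C1-C7, 1.93 Å, are about the same. On the C4 side, C1-C4 at the transition state of the shift away from the group path, 1.84 Å, and C1-C7, 1.85 Å, are about the same.

Lengths tell where the atoms stand, and the next question is what has happened to the bonds. By bond order is meant the Wiberg bond order in the IAO basis, at B3LYP-D3(BJ)/def2-SVP. Going by that measure, C1-C6 has made 47% of its change in bond order at the transition state of the shift onto the substituted carbon path, and C1-C7 has made 59% of its change in bond order. Over on the C4 path, C1-C4 has made 49% of its change in bond order at the transition state of the shift away from the group path, and C1-C7 has made 52% of its change in bond order. C1-C7 and C1-C4 are about equally far along at the transition state of the shift away from the group path. The transition state is central in both paths.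

The bond that breaks on both paths allows a direct comparison. Setting its two shares side by side, the share of its change in bond order that C1-C7 has made at the transition state of the shift away from the group path, 52%, is smaller than that at the transition state of the shift onto the substituted carbon path, 59%. The length of that bond gives the second comparison: C1-C7 at the transition state of the shift away from the group path, 1.85 Å, is shorter than that bond at the transition state of the shift onto the substituted carbon path, 1.93 Å.

Does the C1-C7 distance at the transition state go along with the barrier in this pair?

In this pair the lower barrier in electronic energy above the reactant at its lowest located minimum at ωB97M-V/def2-TZVP//B3LYP-D3(BJ)/def2-SVP in the gas phase goes with the shorter C1-C7 distance at the transition state.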